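Look at which groups sit on and next to the reacting atoms in the drawing: `C[S@@:6](=O)[O:4][CH2:2][C:8](C(F)F)=[CH2:7]>>C[S@:6](=O)([CH2:7][C:8](C(F)F)=[CH2:2])=[O:4]`. The step drawn here, read from left to right, is a [2,3] rearrangement of an allyl sulfinate to an allyl sulfone. In the reactant, S6 carries a methyl group and a doubly bonded oxygen, and a single bond joins it to O4. O4 is joined to the methylene carbon C2. C2 is attached to C8, which bears a difluoromethyl group and a double bond to the methylene end C7. With C8 in the middle of the three-carbon unit, the difluoromethyl group stands next to both C2 and C7. The bond C2-O4 breaks and the new bond C7-S6 forms. O4-S6 rises to a double bond, C8-C2 rises to a double bond, and C7-C8 drops to a single bond. At the saddle point the reacting atoms form a ring of five atoms: S6, O4, C2, C8 and C7. In the product, S6 bears the methyl group, two doubly bonded oxygens and the methylene carbon C7, and C2 is the methylene end of the double bond. The level is B3LYP-D3(BJ)/def2-SVP throughout, and the kind of energy is electronic; as its zero a barrier has the reactant at its lowest located minimum; the structures are the gas-phase ones throughout, and a solvent model is laid on them in single-point calculations. This step's barrier stands at 34.7 kcal/mol in the gas phase and at 31.6 kcal/mol in a conductor-like polarizable continuum model of acetonitrile: the change of medium shifts the barrier by -3.1 kcal/mol. Across the 96 steps counted in this class, the median shift of the barrier is -3.2 kcal/mol; eight of ten lie between -4.4 kcal/mol and -2.5 kcal/mol; this step, itself counted, lies within that span. As for a further step of this class, to get the barrier in the conductor-like model of acetonitrile, take 3.2 kcal/mol off the one in the gas phase; the margin that goes with the estimate is 1.2 kcal/mol (so far does the span reach from its median); what the margin covers is the shift's spread among the counted steps, not a model's error. Carried out on this step, the rule gives 34.7 kcal/mol less 3.2 kcal/mol, that is 31.5 kcal/mol; computed in the conductor-like model of acetonitrile, the barrier is 31.6 kcal/mol, a distance of 0.1 kcal/mol, inside the margin; with nothing taken off the gap would be 3.1 kcal/mol.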